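On seeing `CC/[N+:7]([O-:6])=[CH:2]/c1ccccc1.CS[C:8]#[CH:9]>>CC[N:7]1[O:6][C:8](SC)=[CH:9][C@H:2]1c1ccccc1`, the forecaster thought that the three atoms running from O6 through N7 to C2 would add across the triple bond of the other molecule. The step drawn here, read from left to right, is a 1,3-dipolar cycloaddition of a nitrone to an alkyne. Partner A is `CC/[N+:7]([O-:6])=[CH:2]/c1ccccc1`, which bears C2, O6 and N7, and partner B is `[CH:9]#[C:8]SC`, which bears C8 and C9.

Look at what you can read off the drawing before anyone computes anything. In partner A, C2 is double-bonded to N7, N7 carries the positive charge and O6 the negative one. C2 also bears a phenyl group, and N7 bears an ethyl group. In partner B, C8 and C9 share the triple bond, C9 bears a hydrogen and C8 bears the methylthio group. Which atoms have to find each other? C2 must reach C9, and O6 must reach C8. Two bonds form, C2-C9 and O6-C8, and they close a ring of five atoms: N7, O6, C8, C9 and C2. C2-N7 drops to a single bond, and C8 and C9 end up joined by a double bond in the product.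

What would someone with only these structures make of them? The forecaster reasoned that the sulfur on C8 would donate its lone pair into the triple bond and push electron density toward C9. It reasoned that C2 should be the electrophilic end of the dipole and O6 the electron-rich end. The forecaster concluded that C9 should pair with C2 and O6 with C8. The C2-C9 contact was expected to be the favourable, charge-matched one, so the forecaster expected it to be the tighter of the two distances at the transition state.

And the barrier? The forecaster argued that an alkyne would be a stiffer partner than an alkene. It reasoned that the conjugated nitrone would have to give up some delocalization. Both costs should raise the climb from the complex of the two partners.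

What should the transition state look like? The forecaster pictured both forming bonds still stretched and C2 not yet pyramidalized to any large degree. It concluded that the transition state would be central.

Three questions now stand open for you: how close do the atoms come, where does the saddle point lie, and how high is the pass?

Go to the geometry. The new carbon-carbon bond gives you a yardstick, C2-C9 at 1.51 Å at the product end of the path. The optimised saddle point has C2-C9 at 2.09 Å at the transition state. The forecast of 2.15 Å for C2-C9 is 0.06 Å longer than the calculated value and counts as a hit.

Turn to the carbon-oxygen bond, with its own yardstick of O6-C8 at 1.36 Å at the product end of the path. Here the saddle point has O6-C8 at 2.20 Å at the transition state. The forecast of 2.35 Å for O6-C8 is 0.15 Å longer than the calculated value and counts as a hit.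

You need a second measure now: charges are IAO charges and bond orders are Wiberg bond orders in the IAO basis, at B3LYP-D3(BJ)/def2-SVP. How far have the two new bonds come? The saddle point shows a C2-C9 bond order of 0.39 at the transition state and an O6-C8 bond order of 0.29. C2-C9 has covered 39% of the way to its product bond order, and O6-C8 has covered 28% of the way to its product bond order. On average the two forming bonds stand at 33% of their change in bond order, and the calculation adds a synchronicity of 0.82 at the transition state. The bonds inside the partners are on the move too, with a C2-N7 bond order of 1.30 at the transition state, a C9-C8 bond order of 2.37 and an N7-O6 bond order of 1.23. Where on the path does the saddle point stand? The blind forecast that the transition state would be central does not hold: the saddle point is early.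

What about charge passing between the two molecules? Partner A has given up 0.03 e of charge at the transition state, and partner B has taken up 0.03 e of charge at the transition state.

That leaves the energies. The level is ωB97M-V/def2-TZVP//B3LYP-D3(BJ)/def2-SVP in the gas phase, the energies are given in enthalpy and a barrier is counted from the complex of the two partners, unless something else is named. The step as a whole carries a -37.7 kcal/mol reaction energy between the minima at the two ends of the path, in enthalpy at ωB97M-V/def2-TZVP//B3LYP-D3(BJ)/def2-SVP in the gas phase. How high is the pass on the way there? The climb comes out as a 21.6 kcal/mol barrier above the complex of the two partners, in enthalpy at ωB97M-V/def2-TZVP//B3LYP-D3(BJ)/def2-SVP in the gas phase. The blind forecast of 16.5 kcal/mol for the barrier in enthalpy above the complex of the two partners at ωB97M-V/def2-TZVP//B3LYP-D3(BJ)/def2-SVP in the gas phase lies 5.1 kcal/mol under the calculated value.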